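A: How high is the climb in this step? `CO[C:2]1=[N:1][C@H:4](C2CCCC2)[CH2:7]1>>CO[C:2](/[N:1]=[CH:4]/C1CCCC1)=[CH2:7]`

B: Start with the drawing. What is there to see in the reactant?

A: The ring as drawn has four atoms, N1, C2, C4 and C7. A methoxy group sits on C2, a cyclopentyl group sits on C4, and C7 is a ring methylene.

B: And what has to change?

A: C7-C4 breaks. C7-C2 rises to a double bond, N1-C4 rises to a double bond, and C2-N1 drops to a single bond.

B: What class of step is that?

A: As drawn, from left to right, this step is a four-electron ring opening of a 1-azetine.

B: How far has the breaking bond stretched at the saddle point?

A: By bond order is meant the Wiberg bond order in the IAO basis, by charge the IAO charge, at B3LYP-D3(BJ)/def2-SVP. The optimised structures have a C7-C4 distance of 1.57 Å at the reactant end of the path and a C7-C4 distance of 2.18 Å at the transition state. For the same bond there is a C7-C4 bond order of 0.54, and C7-C4 has covered 48% of the way to its product bond order.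

B: What about the three bonds that only change in order?

A: They stand at a C7-C2 bond order of 1.29, an N1-C4 bond order of 1.32 and a C2-N1 bond order of 1.45.

B: Which end of the breaking bond collects electrons on the way?

A: For the methylene end, the calculation has a charge of -0.30 e on C7 at the reactant end of the path and a charge of -0.41 e on C7 at the transition state. For the ring carbon with the cyclopentyl group, there are a charge of 0.03 e on C4 at the reactant end of the path and a charge of 0.08 e on C4 at the transition state.

B: Where does the saddle point lie between the two ends, and do the bonds change in a single sweep or in separate phases?

A: The saddle point is central, and along the path the bonds change in one stage.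

B: Now the energy. What is the convention?

A: Unless something else is named, an energy here is an electronic energy with zero-point energy at ωB97M-V/def2-TZVP on geometries from B3LYP-D3(BJ)/def2-SVP in the gas phase, and a barrier is counted from the minimum at the reactant end of the path. The climb comes out as a barrier of 34.9 kcal/mol in electronic energy with zero-point energy above the minimum at the reactant end of the path at ωB97M-V/def2-TZVP//B3LYP-D3(BJ)/def2-SVP in the gas phase.

B: And where does the step end?

A: The calculation closes the path with a reaction energy in electronic energy with zero-point energy between the minima at the two ends of the path at ωB97M-V/def2-TZVP//B3LYP-D3(BJ)/def2-SVP in the gas phase that comes to 5.7 kcal/mol.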